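Notes to self on the pyrazole hydrogen shift. What the forecaster could see: the two drawn structures, `c1cn[nH]c1` and `[C-]1=CC=N[NH2+]1`, the list of changing bonds, and the method and medium. What it could not see: any energy, any length, any bond order from the calculation itself.

Reading the drawing with labels, `c1c[cH:8][nH:3][n:6]1>>C1=[N:6][NH2+:3][C-:8]=C1`. H8 starts on the ring carbon C8. C8 is bonded to N3, the ring nitrogen that already carries a hydrogen of its own. In the step C8-H8 breaks and N3-H8 forms. In the product N3 holds two hydrogens and a formal positive charge, and C8 holds a formal negative charge. The reacting atoms C8, H8 and N3 make a ring of three atoms at the transition state.

Now the forecast. The forecaster pictured H8 bridging the two ring atoms at the saddle point. It reasoned that a shift between neighbouring atoms should be costly, since the migrating hydrogen would have to share its one valence between two centres with poor overlap. The forecaster argued that the five-membered ring would constrain the angle at the three-centre core. The forecaster judged that the product would lie high in energy, because charge would be separated and the lone pair left on C8 would have no acceptor group beside it. From this it expected a barrier above the energy cost of the reaction itself. For the position, the forecaster reasoned that a product lying high should pull the saddle point toward the product side, so it guessed a late transition state. For the geometry, the forecaster thought that the two distances to H8 could differ only slightly in a bridged arrangement, and it expected the breaking bond to be the longer one.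

Then the calculation, geometry to begin with. At the start the calculation gives a C8-H8 distance of 1.09 Å at the reactant end of the path. The saddle point shows N3-H8 at 1.18 Å and C8-H8 at 1.42 Å at the transition state. At the far side the calculation gives an N3-H8 distance of 1.03 Å at the product end of the path.

A word on definitions: by bond order is meant the Wiberg bond order in the IAO basis, by charge the IAO charge, at B3LYP-D3(BJ)/def2-SVP. The calculation gives an N3-H8 bond order of 0.52 at the transition state and a C8-H8 bond order of 0.35. Counted as progress, N3-H8 has covered 59% of the way to its product bond order, and C8-H8 has covered 64% of the way to its product bond order. On the sequence, C8-H8 and N3-H8 are about equally far along at the transition state. On the shape of the path, along the path the bonds change in one stage. For the charges, the calculation gives C8 with a charge of -0.10 e at the reactant end of the path, and then C8 with a charge of -0.29 e at the transition state beside H8 with a charge of 0.29 e.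

Energies need a convention: unless something else is named, an energy here is an electronic energy at ωB97M-V/def2-TZVP on geometries from B3LYP-D3(BJ)/def2-SVP in the gas phase, and a barrier is counted from the minimum at the reactant end of the path. The calculation gives an 87.7 kcal/mol barrier in electronic energy above the minimum at the reactant end of the path at ωB97M-V/def2-TZVP//B3LYP-D3(BJ)/def2-SVP in the gas phase. For the whole step it gives a reaction energy of 71.2 kcal/mol in electronic energy between the minima at the two ends of the path at ωB97M-V/def2-TZVP//B3LYP-D3(BJ)/def2-SVP in the gas phase.

Verdicts, item by item. On the position of the saddle point: the blind forecast that the transition state would be late holds: the saddle point is late. On the forming bond: the blind forecast of 1.28 Å for N3-H8 at the transition state came out 0.10 Å too long, which counts as a hit. On the breaking bond: the forecast of 1.38 Å for C8-H8 came out 0.04 Å too short, which counts as a hit. On the energy: the blind forecast of 68.0 kcal/mol for the barrier in electronic energy above the minimum at the reactant end of the path at ωB97M-V/def2-TZVP//B3LYP-D3(BJ)/def2-SVP in the gas phase came out 19.7 kcal/mol too low.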